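Which bonds have to be made and which broken in `C/[N+:5]([CH2-:6])=[CH:2]/C#N.CC(C)(C)[C:1]#[CH:3]>>CC(C)(C)[C:1]1=[CH:3][C@H:2](C#N)[N:5](C)[CH2:6]1`? The step drawn here, read from left to right, is a 1,3-dipolar cycloaddition of an azomethine ylide to an alkyne. Read the labels and you have your answer: two bonds have to be made, C2-C3 and C6-C1, both between carbon atoms, and no pair of atoms comes apart. Now, what does each molecule bring to those bonds? Take the ylide. N5 carries the positive formal charge and bears a methyl group, and it is joined to C6 and, by a double bond, to C2. C6 is a methylene end, and it carries the negative formal charge. C2 bears one hydrogen and the cyano group. And the alkyne? You find C1 and C3 joined by the triple bond. C1 bears a tert-butyl group, and C3 is the terminal carbon with its one hydrogen. What is new in the product? You now have a five-membered ring of C1, C3, C2, N5 and C6, and no formal charge remains on any atom. Inside that ring, C3-C1 is a double bond. N5 is a neutral amine nitrogen with three single bonds, and C2 is a stereocentre as drawn, with four single bonds. In this class two molecules meet at the saddle point; its barriers here are measured from the separated molecules, at B3LYP-D3(BJ)/def2-SVP, on that level's own geometries and harmonic frequencies, each gas ideal at 1 atm, 298.15 K. Three terms lead from the electronic barrier to the free energy of activation: zero-point energy, thermal enthalpy, and minus the temperature times the entropy, each as a change. This step's barrier is 2.6 kcal/mol in electronic energy and 16.5 kcal/mol in free energy: a correction of +13.9 kcal/mol. The entropy term alone comes to +13.2 kcal/mol: at the saddle point two molecules move as one unit, and free motion has turned into vibration. In the 56 steps counted for this class the median correction is +12.9 kcal/mol, four in five from +12.0 kcal/mol to +14.0 kcal/mol; this step's correction lies inside that range. A margin of 1.1 kcal/mol around the electronic barrier plus 12.9 kcal/mol took in at least four in five of these steps: keep it for a further step. On this step the rule predicts 15.5 kcal/mol, the calculation finds 16.5 kcal/mol, 1.0 kcal/mol away, inside the margin.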